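`C[C:6]#[N+:2][N-:5][C:8](F)=[CH2:3]`

Note to self, start with what hangs on the reacting atoms: a methyl group on C6, a fluorine on C8, and two hydrogens on the methylene end C3, in `C[C:6]#[N+:2][N-:5][C:8](F)=[CH2:3]>>C[C:6]1=[N:2][N:5]=[C:8](F)[CH2:3]1`.

The step drawn here, read from left to right, is a 1,5-electrocyclisation of an N-vinyl nitrile imine.

The reactant is `[CH2:3]=[C:8](F)[N-:5][N+:2]#[C:6]C`. Reading the chain from the methyl end: C6 carries the methyl group and is triple-bonded to N2. N2 has the formal plus charge and a single bond to N5. N5 has the formal minus charge and a single bond to C8. C8 holds the fluorine and is double-bonded to C3, and C3 closes off the chain as a methylene end. That makes a chain of five atoms, C6, N2, N5, C8 and C3, and the two terminal atoms of that chain are the ones that get joined.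

Now the changes. C6-C3 forms, the one new bond in the drawing, and it ties the chain into a ring. C8-C3 drops to a single bond. N5-C8 rises to a double bond. C6-N2 goes from triple to double as drawn. N5-N2 is drawn single on both sides of the arrow. Nothing breaks outright in the drawn structures, and no hydrogen shifts: the methyl group stays on C6 and the fluorine stays on C8.

The product, `C[C:6]1=[N:2][N:5]=[C:8](F)[CH2:3]1`, is a neutral five-membered ring of three carbons and two nitrogens. C6 now bears the methyl group, the new ring bond to C3 and a double bond to N2, C8 bears the fluorine and a double bond to N5, and C3 is a ring methylene between C6 and C8.

Both barriers count from the reactant at its lowest located minimum, at B3LYP-D3(BJ)/def2-SVP, with geometries and harmonic frequencies of that level, as an ideal gas at 298.15 K and 1 atm; in this class one molecule passes through the saddle point.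

A Gibbs free energy of activation adds to the electronic barrier the changes in zero-point energy, thermal enthalpy and, times minus the temperature, entropy.

In electronic energy 19.1 kcal/mol, in free energy 19.9 kcal/mol: this reaction's correction comes to +0.8 kcal/mol.

The entropy term alone comes to +2.1 kcal/mol: a single molecule keeps its translation and nearly all its rotation on the way to the saddle point.

99 reactions counted for the class: a median correction of +0.7 kcal/mol, four in five between -0.1 kcal/mol and +1.2 kcal/mol; here it lies inside that range.

Among these reactions a correction of +0.7 kcal/mol brought the electronic barrier to the one in free energy, within a margin of 0.8 kcal/mol, in at least four cases in five.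

Here: 19.1 kcal/mol plus 0.7 kcal/mol makes 19.8 kcal/mol, against 19.9 kcal/mol computed: 0.1 kcal/mol apart, inside the margin.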